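`[N-:4]=[N+:1]=[N-:8].CC[CH:3](CC)[Br:6]`

C3 is the carbon that has to react: it carries Br6, one hydrogen and two ethyl groups. Facing it stands a chain of three nitrogens, with N1 in the middle and N4 and N8 at the ends, and the chain as a whole bears one negative charge. The reaction as drawn is `[N-:4]=[N+:1]=[N-:8].CC[CH:3](CC)[Br:6]>>CC[CH:3](CC)[N:4]=[N+:1]=[N-:8].[Br-:6]`. As drawn, from left to right, this step is a bimolecular nucleophilic substitution of an alkyl halide by an anion. Partner A is `[N-:4]=[N+:1]=[N-:8]`, which bears N1, N4 and N8, and partner B is `CC[CH:3]([Br:6])CC`, which bears C3 and Br6. Two things have to happen at C3: N4-C3 forms and C3-Br6 breaks. Bromine leaves as the bromide anion, and the nitrogen chain stays whole on the carbon, with N8 at its free end.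

From these structures one would expect the anion to come in on the side of C3 opposite the bromine. The forecaster reasoned that a good leaving group on a secondary carbon should make the step fairly easy. It thought the two ethyl groups would make the climb somewhat harder without blocking the approach. The forecaster pictured both partial bonds well stretched at the saddle point. It expected the carbon-bromine bond to be stretched clearly past its normal length, and the forming bond should stay clearly longer than in the product. The forecaster judged that the stretch in the carbon-bromine bond would stand for more progress than the forming bond had made. It argued that bromine is a large atom whose bond order falls off steeply, and that the breaking bond should therefore run ahead of the forming one.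

Now the saddle point itself, which comes with a single imaginary frequency of 263i cm-1. Its optimised structure has N4-C3 at 2.47 Å and C3-Br6 at 2.70 Å at the transition state. The forecast of 2.10 Å for N4-C3 proved 0.37 Å too short. On the breaking bond, the forecast of 2.45 Å for C3-Br6 proved 0.25 Å too short. For scale, the path opens with C3-Br6 at 2.04 Å at the reactant end of the path and finishes with N4-C3 at 1.50 Å at the product end of the path.

Bond orders are Wiberg bond orders in the IAO basis and charges are IAO charges, at B3LYP-D3(BJ)/ma-def2-SVP (with p functions on hydrogen). How far has each bond come at the saddle point? The structure carries C3-Br6 with a bond order of 0.34 at the transition state alongside N4-C3 with a bond order of 0.18. As progress, C3-Br6 stands at 62% of its change in bond order, and N4-C3 stands at 19% of its change in bond order. Along the path N4-C3 lags behind C3-Br6. As for the sequence of the two, the blind forecast that C3-Br6 would be further along than N4-C3 at the transition state holds: C3-Br6 is further along than N4-C3 at the transition state. On average the two forming and breaking bonds stand at 41% of their change in bond order at the transition state, and the saddle point is central.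

Which partner gives up electrons as this happens? On the orbital side, the gap from the HOMO of partner B to the LUMO of partner A at B3LYP-D3(BJ)/ma-def2-SVP (with p functions on hydrogen), 9.0 eV, is larger than the gap from the HOMO of partner A to the LUMO of partner B at B3LYP-D3(BJ)/ma-def2-SVP (with p functions on hydrogen), 5.0 eV. In the charges, partner A has given up 0.22 e of charge at the transition state, and partner B has taken up 0.22 e of charge at the transition state. The leaving atom shows Br6 with a charge of -0.21 e at the reactant end of the path and then Br6 with a charge of -0.73 e at the transition state.

How high is the climb to this point, and where does the step end? Unless something else is named, an energy here is an electronic energy at ωB97M-V/def2-TZVP on geometries from B3LYP-D3(BJ)/ma-def2-SVP (with p functions on hydrogen) in a conductor-like polarizable continuum model of acetonitrile and a barrier is counted from the complex of the two partners; the geometries were optimised in that medium too. The calculation gives a 15.7 kcal/mol barrier above the complex of the two partners, in electronic energy at ωB97M-V/def2-TZVP//B3LYP-D3(BJ)/ma-def2-SVP (with p functions on hydrogen) in a conductor-like polarizable continuum model of acetonitrile. The blind forecast of 19.0 kcal/mol for the barrier in electronic energy above the complex of the two partners at ωB97M-V/def2-TZVP//B3LYP-D3(BJ)/ma-def2-SVP (with p functions on hydrogen) in a conductor-like polarizable continuum model of acetonitrile proved 3.3 kcal/mol too high. What does the surrounding medium do to the climb? The barrier, counted from the separated molecules, rises by 16.7 kcal/mol on the way from the gas phase into a conductor-like polarizable continuum model of acetonitrile, at B3LYP-D3(BJ)/ma-def2-SVP (with p functions on hydrogen), both on the geometries optimised in a conductor-like polarizable continuum model of acetonitrile, in electronic energy. Past the saddle point comes a -21.6 kcal/mol reaction energy between the minima at the two ends of the path, in electronic energy at ωB97M-V/def2-TZVP//B3LYP-D3(BJ)/ma-def2-SVP (with p functions on hydrogen) in a conductor-like polarizable continuum model of acetonitrile.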